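How high is the barrier when the ester group on this cyclopentadiene ring moves to the next ring carbon, and what do its two bonds do on the way?

Let's begin with the drawing: `CC[C:1]1=[CH:6][C@:7](C)([C:4](=O)OC)[CH:9]=[CH:8]1>>CC[C:1]1=[CH:8][CH:9]=[C:7](C)[C@H:6]1[C:4](=O)OC`. On the left, the ring carbon C7 carries a methyl group and the ester group, whose carbonyl carbon is C4. C7 stands between C6 and C9, C6 is double-bonded to C1, and C1 carries the ethyl group. On the right, C6 carries a hydrogen and the ester group, and the methyl group stays on C7. So C4-C7 breaks and C4-C6 forms. In the ring, C7-C9 rises to a double bond and C1-C8 rises to a double bond. C6-C1 drops to a single bond, and C8-C9 drops to a single bond.

As drawn, from left to right, this step is a [1,5]-sigmatropic shift of an acyl group around a cyclopentadiene ring.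

The forecaster reasoned that the reaction would run through a single cyclic transition state with C4 bridging the two ring carbons. The forecaster thought that the carbonyl pi orbital would take part in that bridge and would ease the barrier. It reasoned that the ester group would travel a short distance between adjacent ring carbons. It argued that C4-C7 and C4-C6 were bonds of the same type. Breaking and forming should therefore be tightly coupled. The transition state should look symmetric and lie roughly midway between the two ends. The path should be one smooth stage with no intermediate.

Now we can walk the path. Energies are given in electronic energy at B3LYP-D3(BJ)/def2-SVP in the gas phase, unless something else is named, and a barrier is counted from the minimum at the reactant end of the path. Bond orders are Wiberg bond orders in the IAO basis. Start with the distances from C4 to C6 and C7. At 3% of the stretch of the path in which the bonds change the electronic energy at B3LYP-D3(BJ)/def2-SVP in the gas phase is 8.4 kcal/mol above the minimum at the reactant end of the path, with C4-C6 at 2.24 Å (bond order 0.06), C4-C7 at 1.56 Å (0.87).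

Where does the transition state lie? The transition state comes at 53% of the stretch of the path in which the bonds change. How do the same two bonds stand there? At 53% of the stretch of the path in which the bonds change the electronic energy at B3LYP-D3(BJ)/def2-SVP in the gas phase is 27.8 kcal/mol above the minimum at the reactant end of the path, with C4-C6 at 1.85 Å (bond order 0.45), C4-C7 at 1.86 Å (0.46).

Do C4-C7 and C4-C6 change one after the other, or as a pair? The blind forecast that the two bonds would change together along the path holds: along the path C4-C7 and C4-C6 change together. C4-C7 reaches half of its change at 52% of the stretch of the path in which the bonds change, and C4-C6 reaches half of its change at 54% of that stretch.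

How far along is the transition state, then? The blind forecast that the transition state would be central holds: judged by how far the bond changes have come at the transition state, 49% on average (under 40% early, over 60% late), the transition state is central; the per cent of the stretch says where it lies on the way, which is another measure. For the shape of the whole profile, the blind forecast that the path would run in one stage holds: along the path the bonds change in one stage.

How high is the climb? The calculation gives a barrier of 31.0 kcal/mol in electronic energy above the minimum at the reactant end of the path at ωB97M-V/def2-TZVP//B3LYP-D3(BJ)/def2-SVP in the gas phase. The path itself shows a barrier of 27.8 kcal/mol in electronic energy above the minimum at the reactant end of the path at B3LYP-D3(BJ)/def2-SVP in the gas phase. The blind forecast of 27.0 kcal/mol for the barrier in electronic energy above the minimum at the reactant end of the path at B3LYP-D3(BJ)/def2-SVP in the gas phase was 0.8 kcal/mol too low, which counts as a hit.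

Look once more at C4-C6 and C4-C7. At 98% of the stretch of the path in which the bonds change the electronic energy at B3LYP-D3(BJ)/def2-SVP in the gas phase is 6.0 kcal/mol above the minimum at the reactant end of the path, with C4-C6 at 1.55 Å (bond order 0.89), C4-C7 at 2.25 Å (0.06). The point at 98% of that stretch is not the path's end: its energy stands 9.9 kcal/mol above the minimum at the product end of the path. The step has a reaction energy in electronic energy between the minima at the two ends of the path at B3LYP-D3(BJ)/def2-SVP in the gas phase that comes to -3.9 kcal/mol.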